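Two bonds have to be made in `CC[C:5](C)=[N+:3]=[N-:2].O=C[CH:4]=[CH2:8]>>CC[C@@:5]1(C)[N:3]=[N:2][C@H:4](C=O)[CH2:8]1`: C5-C8 and N2-C4. No bond breaks outright. C5-N3 drops to a single bond, and C8-C4 drops to a single bond. N3-N2 is drawn as a double bond on both sides of the arrow.

Now, who is who, for when I come back to this. The diazo compound is `CC[C:5](C)=[N+:3]=[N-:2]`. C5 is its carbon end and carries a methyl group and an ethyl group, with no hydrogen. N3 is the central nitrogen with the formal plus charge, and N2 is the terminal nitrogen with the formal minus charge. The other reactant is `O=C[CH:4]=[CH2:8]`. C4 is the alkene carbon that bears the aldehyde group, and C8 is the methylene end.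

Connectivity, which is easy to mix up: the carbon end of the diazo compound bonds to the methylene end, C5 to C8, and the terminal nitrogen bonds to the carbon bearing the aldehyde group, N2 to C4. N3 has the same two neighbours on both sides, C5 and N2.

The product is `CC[C@:5]1(C)[CH2:8][C@@H:4](C=O)[N:2]=[N:3]1`. A ring of five atoms closes, and reading round it gives C5, N3, N2, C4, C8. In the product C5 holds the methyl group, the ethyl group, N3 and C8. C4 holds N2, C8, the aldehyde group and one hydrogen. Both are drawn as stereocentres. N3 and N2 carry no formal charge as drawn. The aldehyde group stands outside the ring, and its carbon-oxygen double bond is drawn unchanged.

C5-C8 and N2-C4 form in the same step, with one saddle point between the reactants and the product. At that saddle point the reacting atoms form a ring of five atoms, and the aldehyde's carbonyl group is s-cis to the reacting C8-C4 double bond.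

Each number in a solvent rests on single points at the gas-phase geometries, in electronic energy at B3LYP-D3(BJ)/def2-SVP, and is set against the gas phase; the barrier is counted from the complex of the two partners; up to 0.5 kcal/mol counts as about the same. The calculation gives a barrier of 5.9 kcal/mol in the gas phase. In the conductor-like model acetonitrile lowers the barrier by 1.5 kcal/mol and toluene lowers it by 0.8 kcal/mol. In SMD acetonitrile lowers the barrier by 1.2 kcal/mol and toluene lowers it by 0.4 kcal/mol: the second counts as about the same as in the gas phase. Which of the two continuum models is used, the conductor-like one or SMD, moves the barrier by no more than 0.5 kcal/mol for either solvent. Charges are IAO charges. The labelled atoms are the diazo carbon C5, the nitrogens N3 and N2, and the alkene carbons C4 and C8; at them C5-C8 and N2-C4 form, C5-N3 and C8-C4 drop to single bonds, and N3-N2 is drawn as a double bond on both sides. At the transition state the labelled atoms bear about as much charge, signs aside, as at the reactant end of the path. In every 100 steps computed alike whose labelled atoms bear about as much charge, signs aside, at the transition state, acetonitrile in the conductor-like model lowers the barrier in 51, raises it in 16 and leaves it about the same in 33: this step belongs to the 51 with the lower barrier; in SMD acetonitrile lowers this step's barrier.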